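In `O=C(C(F)(F)F)[C@@H:3]([F:9])[CH2:4][SiH3:7]>>O=C(C(F)(F)F)[CH:3]=[CH2:4].[F:9][SiH3:7]`, the two carbons at the centre of the change are neighbours. C3 bears the fluorine atom F9, one hydrogen and a carbonyl carbon whose other substituent is a trifluoromethyl group; C4 is a methylene carbon bearing the silyl group through its silicon atom Si7. As drawn, from left to right, this step is a four-centre beta-elimination of a 2-substituted ethylsilane. The left side is one molecule, `O=C([C@@H:3]([F:9])[CH2:4][SiH3:7])C(F)(F)F`, a fluorinated ketone with a silyl group on the carbon chain. The right side is two molecules. One is `[CH2:4]=[CH:3]C(=O)C(F)(F)F`, a vinyl ketone. The other is `[F:9][SiH3:7]`, fluorosilane, in which Si7 bears F9. The one new single bond is Si7-F9: F9 passes from C3 to Si7. C3-F9 is lost, and Si7-C4 is lost as well. Between the two carbons, C4-C3 rises to a double bond, with C4 now a terminal methylene end and C3 bearing one hydrogen and the carbonyl carbon. C3 is a stereocentre on the left side and none on the right side.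

Electronic energies in the gas phase are used throughout; both levels are run on one set of geometries, from B3LYP-D3(BJ)/def2-SVP; each reaction energy is taken between the separate, relaxed molecules of the two sides. At B3LYP/def2-SVP this step's reaction energy is -16.7 kcal/mol; at B3LYP-D3(BJ)/def2-SVP it is -11.8 kcal/mol: the reaction energy shifts by +4.9 kcal/mol. Within the class, over 158 counted steps, shifts run from +4.3 kcal/mol to +7.7 kcal/mol in eight cases of ten, with a median of +5.8 kcal/mol; among those counted, this step lies inside that span. For a further step in this class, its reaction energy at B3LYP/def2-SVP plus 5.8 kcal/mol stands for the one at B3LYP-D3(BJ)/def2-SVP, allowing 1.9 kcal/mol, that span's farthest reach from its median; it is the shift's spread that the margin measures: how near either level comes to the true value is another matter. This step by the rule: -16.7 kcal/mol plus 5.8 kcal/mol comes to -10.9 kcal/mol; at B3LYP-D3(BJ)/def2-SVP the calculation gives -11.8 kcal/mol; the difference, 0.9 kcal/mol, is inside the margin.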